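`c1(C)ccc2n(c(nc2c1)O)C1CCN(CC1)C[C@H]1Oc2cc(Cl)[c:8](Cl)[cH:2][c:1]2OC1.[CH3:3]`

The question is how high the barrier is and how long C2-C3 is at the transition state in this reaction: `c1(C)ccc2n(c(nc2c1)O)C1CCN(CC1)C[C@H]1Oc2cc(Cl)[c:8](Cl)[cH:2][c:1]2OC1.[CH3:3]>>[CH3:3][C@H:2]1[C:8](Cl)C(Cl)=CC2=[C:1]1OC[C@H](O2)CN1CCC(n2c(O)nc3cc(C)ccc32)CC1`. The forecaster pictured C2 turning from planar to tetrahedral under the attack of the methyl radical. The change drawn is an attack of a small carbon radical at a carbon of a six-membered aromatic ring. C2 bears hydrogen and stands between C1, which bears the ring oxygen, and C8, which bears chlorine. In the product C2-C3 is a new bond, and C1-C2 and C2-C8 drop to single bonds.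

The forecaster reasoned that the step would cost the ring its aromatic character and that the new carbon-carbon sigma bond would compensate. The forecaster judged that the ring would become a cyclohexadienyl radical with spin shared over C1, C8 and the carbon para to C2. It thought the oxygen on C1 and the chlorine on C8 would stabilise that spin slightly and so lower the electronic barrier a little. Methyl was thought to be nearly neutral, so polar effects should be weak. The forecaster argued that the remote piperidine and benzimidazolone parts would be spectators. The forecaster reasoned that two species combining into one would lose translational and rotational entropy, and that this loss would add to the free energy barrier on top of the electronic one. It expected an early, reactant-like transition state. With such a transition state C2-C3 should remain long, far from its final length.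

In the ring, the computation gives a C1-C2 length of 1.38 Å in the path's first minimum and a C2-C8 distance of 1.39 Å at the reactant end of the path. Those bonds then show C1-C2 of length 1.41 Å in the transition state and a C2-C8 distance of 1.41 Å at the transition state. Subsequently come a C1-C2 distance of 1.49 Å at the path's end and a C2-C8 distance of 1.50 Å at the path's end. Across the new bond the calculation gives C2-C3 at 2.19 Å in the transition state. The guess of 2.28 Å for C2-C3 was 0.09 Å too long. The same bond shows C2-C3 at 1.54 Å at the path's end.

For the energies, counting starts at the separated molecules, with gas-phase free energy (1 atm, 298 K, low modes treated after Grimme). Both energies and geometries are those of a neural network potential, OrbMol v2. For the overall step, the balance is a reaction energy of -7.0 kcal/mol between the isolated, relaxed molecules of both sides. The addition itself has a barrier that comes to 18.0 kcal/mol. The blind forecast of 16.5 kcal/mol for the barrier lay 1.5 kcal/mol too low. One starting conformer lies behind the barrier. The potential mimics ωB97M-V/def2-TZVPD. The energy of the separated reactants was raised by four tenths of a kcal/mol, to match DFT on related steps.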